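The drawing puts a hydroxyl group on one reacting carbon and a carbonyl oxygen on the other: `[CH3:1][OH:3].COc1cccc(C[CH:5]=[O:9])c1>>[CH2:1]=[O:3].COc1cccc(C[CH2:5][OH:9])c1`. As drawn, from left to right, this step is an uncatalysed transfer of two hydrogens from an alcohol to a carbonyl group. The alcohol is methanol, `[CH3:1][OH:3]`: C1 carries three hydrogens, H1 among them, and O3 carries H3. The carbonyl partner is an aldehyde, `COc1cccc(C[CH:5]=[O:9])c1`. Its C5 carries one hydrogen, a double bond to O9 and a methylene group, and that methylene links C5 to a benzene ring with a methoxy group meta to it. On the carbon side, the H1-C1 bond breaks and the H1-C5 bond forms. On the oxygen side, the O3-H3 bond breaks and the H3-O9 bond forms. C1-O3 rises to a double bond, and C5-O9 drops to a single bond. The products are formaldehyde, `[CH2:1]=[O:3]`, and a primary alcohol, `COc1cccc(C[CH2:5][OH:9])c1`, whose C5 now bears two hydrogens, the former H1 one of them, and whose O9 bears the former H3. Measured from the separated molecules, the two barriers share one level, B3LYP-D3(BJ)/def2-SVP in the gas phase, which also gave geometries and harmonic frequencies; in this class two molecules meet at the saddle point. At absolute zero the vibrations still hold energy, the zero-point energy; its change up to the saddle point corrects the electronic barrier. In electronic energy the barrier is 21.3 kcal/mol, with zero-point energy 19.0 kcal/mol: this step's correction comes to -2.3 kcal/mol. Among 131 steps of this class the correction runs from -2.9 kcal/mol to -2.0 kcal/mol in four cases of five, with -2.4 kcal/mol as its median; the step told here lies inside that range. The rule to carry over: electronic barrier less 2.4 kcal/mol gives the barrier with zero-point energy, within 0.5 kcal/mol for at least four in five counted steps. For this step the median correction gives 18.9 kcal/mol, the computed barrier 19.0 kcal/mol: a gap of 0.1 kcal/mol, inside the margin. With the geometries unchanged, a better level, ωB97M-V/def2-TZVP, gives this step an electronic barrier of 30.0 kcal/mol.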